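`CC(=O)[CH:9]=[N+:7]=[N-:8].COC[C:5](C)=[CH2:4]`

What has to change for this step to happen at all? Two bonds are made: C9-C5 forms and N8-C4 forms. Nothing is marked as breaking. C5-C4 is drawn double in the alkene and single in the product. C9-N7 is likewise drawn double at the start and single at the end. The whole step is `CC(=O)[CH:9]=[N+:7]=[N-:8].COC[C:5](C)=[CH2:4]>>COC[C@@:5]1(C)[C@@H:9](C(C)=O)[N:7]=[N:8][CH2:4]1`.

Who brings which atom? The diazo ketone `CC(=O)[CH:9]=[N+:7]=[N-:8]` carries C9, N7 and N8 in a row; C9 also bears the acetyl group, N7 is drawn with a positive formal charge and N8 with a negative one. The alkene `COC[C:5](C)=[CH2:4]` carries C4, a methylene end, and C5, which holds a methyl group and the methoxymethyl group. In the product `COC[C@@:5]1(C)[C@@H:9](C(C)=O)[N:7]=[N:8][CH2:4]1` the formal charges are gone, and C9 and C5 are both stereocentres. At the saddle point the reacting atoms C9, N7, N8, C4 and C5 form a ring of five atoms, with the carbonyl of the acetyl group s-trans to the C9-N7 bond.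

How high is the barrier? A sceptic cannot accept any answer until it is clear what is being quoted: which kind of energy, from which zero, with which method, in which medium. The convention comes before any value: energies are given in electronic energy at ωB97M-V/def2-TZVP//B3LYP-D3(BJ)/def2-SVP in the gas phase, unless something else is named, and a barrier is counted from the separated molecules. With that fixed, the saddle point of this step stands at a barrier in electronic energy above the separated molecules at ωB97M-V/def2-TZVP//B3LYP-D3(BJ)/def2-SVP in the gas phase that comes to 21.7 kcal/mol.

Is that the only value this saddle point can carry? What do the same geometries give when the energy is taken with another method? Set side by side, the barrier in electronic energy above the separated molecules in the gas phase, always with the saddle point and the minima on both sides as optimised at B3LYP-D3(BJ)/def2-SVP, comes to 17.1 kcal/mol at B3LYP-D3(BJ)/def2-SVP, 15.5 kcal/mol at B3LYP-D3(BJ)/6-31G(d), 20.5 kcal/mol at M06-2X/6-311+G(d,p), 21.2 kcal/mol at ωB97X-D/6-311+G(d,p) and 21.7 kcal/mol at ωB97M-V/def2-TZVP.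

How does each method stand against the one that produced the geometries? With the other basis and the same functional, going from B3LYP-D3(BJ)/def2-SVP to B3LYP-D3(BJ)/6-31G(d)//B3LYP-D3(BJ)/def2-SVP, in electronic energy in the gas phase, lowers the barrier, counted from the separated molecules, by 1.6 kcal/mol. For the next functional, going from B3LYP-D3(BJ)/def2-SVP to M06-2X/6-311+G(d,p)//B3LYP-D3(BJ)/def2-SVP, in electronic energy in the gas phase, raises the barrier, counted from the separated molecules, by 3.3 kcal/mol. For the one after that, going from B3LYP-D3(BJ)/def2-SVP to ωB97X-D/6-311+G(d,p)//B3LYP-D3(BJ)/def2-SVP, in electronic energy in the gas phase, raises the barrier, counted from the separated molecules, by 4.1 kcal/mol.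

What remains to be asked is the medium. What does a continuum around the molecules do to the same quantity? For toluene in one model, going from the gas phase to a conductor-like polarizable continuum model of toluene at B3LYP-D3(BJ)/def2-SVP, in electronic energy, moves the barrier, counted from the separated molecules, by 0.7 kcal/mol, which counts as about the same. In the other model of toluene, going from the gas phase to the SMD (solvation model based on density) continuum model of toluene at B3LYP-D3(BJ)/def2-SVP, in electronic energy, moves the barrier, counted from the separated molecules, by 0.5 kcal/mol, which counts as about the same. Does acetonitrile answer differently, and do its two models give one value? In the one, going from the gas phase to a conductor-like polarizable continuum model of acetonitrile at B3LYP-D3(BJ)/def2-SVP, in electronic energy, raises the barrier, counted from the separated molecules, by 1.2 kcal/mol. In the other, going from the gas phase to the SMD (solvation model based on density) continuum model of acetonitrile at B3LYP-D3(BJ)/def2-SVP, in electronic energy, moves the barrier, counted from the separated molecules, by 0.2 kcal/mol, which counts as about the same.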